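`COC/[C:6](C)=[S+:1]/[O-:2].FC(F)(F)[C:9]#[C:7]C(F)(F)F>>COC[C@@:6]1(C)[S:1][O:2][C:7](C(F)(F)F)=[C:9]1C(F)(F)F`

`C/[C:6](CC#N)=[S+:1]\[O-:2].FC(F)(F)[C:9]#[C:7]C(F)(F)F>>C[C@@:6]1(CC#N)[S:1][O:2][C:7](C(F)(F)F)=[C:9]1C(F)(F)F`

Read from left to right, both reactions drawn here are of one class: each is a 1,3-dipolar cycloaddition of a sulfine (a thiocarbonyl oxide) to an alkyne.

What stays the same in both reactions is the alkyne and the way it joins the sulfine. In the alkyne, C7 and C9 share a triple bond, and each of them carries a trifluoromethyl group. In the sulfine, C6 is double-bonded to S1, and S1 is bonded to O2; the drawing places a formal positive charge on S1 and a formal negative charge on O2. C6 carries a methyl group in both the methoxymethyl member and the cyanomethyl member. Two bonds form: C6-C9 links the carbon end of the sulfine to one alkyne carbon, and O2-C7 links its oxygen end to the other. C6-S1 drops to a single bond, and C9-C7 is a double bond in the product. Neither molecule loses an atom. The one group that differs is the second substituent on C6: a methoxymethyl group in the methoxymethyl member, a cyanomethyl group in the cyanomethyl member. Each is attached through its methylene carbon directly to C6, an atom that gains a bond in the reaction. Each product is an uncharged five-membered ring of C6, S1, O2, C7 and C9, in which C6 is a stereocentre bearing the methyl group and the varied group.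

The numbers compared are electronic energies at B3LYP-D3(BJ)/def2-SVP; two barriers that lie 1.0 kcal/mol or less apart count as too close to call; one set of geometries, from the gas phase, serves both media; either member's barrier starts from the separated molecules.

In the gas phase the calculation gives 4.1 kcal/mol for the methoxymethyl member and 6.8 kcal/mol for the cyanomethyl member; between the two lies a gap of 2.7 kcal/mol, the methoxymethyl member being the lower.

For the methoxymethyl member the barrier in a conductor-like polarizable continuum model of toluene is 5.0 kcal/mol, for the cyanomethyl member it is 7.8 kcal/mol: the two lie 2.8 kcal/mol apart, and the methoxymethyl member has the lower barrier.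

From the gas phase to the conductor-like model of toluene the methoxymethyl member's barrier moves by +0.9 kcal/mol and the cyanomethyl member's by +1.0 kcal/mol; with its sign, as the cyanomethyl member's barrier less the methoxymethyl member's, the gap reads +2.7 kcal/mol and then +2.8 kcal/mol: a move of 0.1 kcal/mol.

For the 562 pairs counted in this class, which 457 reactions make up, a gap moves by 0.2 kcal/mol in the median where a barrier moves by 1.6 kcal/mol (sizes alone), and by 0.5 kcal/mol or less in eight pairs of ten; among the 276 pairs with a called gap in the gas phase the order is the same in the conductor-like model of toluene for 243, the other way round for none and too close to call for 33; the count holds this pair too.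

When a further pair of the class is taken up, take the gap in the gas phase as the estimate of the gap in the conductor-like model of toluene, usually to within 0.5 kcal/mol; against a gap's 0.2 kcal/mol, a barrier's own median move is 1.6 kcal/mol: twice as much or more; these numbers are on the change of medium alone, not on how true the continuum model is.

This pair's own move of the gap, 0.1 kcal/mol, lies within the 0.5 kcal/mol of eight in ten; the methoxymethyl member has the lower barrier in the gas phase and in the conductor-like model of toluene alike: the order holds.

How often such an estimate holds was counted on some computed cases of the class; for further cases it may hold less often.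

The def2-SVP basis is too small for the bonds of oxidised sulfur. On the same geometries the more reliable ωB97M-V/def2-TZVP gives gas-phase barriers of 15.0 kcal/mol for the methoxymethyl member and 16.9 kcal/mol for the cyanomethyl member.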